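`C#[C:8][CH2:6][N:2](N=C)[CH3:1]`

Student: How high is the barrier for splitting acetylene out of this hydrazone, and how does the number depend on the level that is quoted with it?

Tutor: Let us begin with the bonds. One bond forms, C8-H1. Two bonds break: C6-C8 is lost, and C1-H1 is lost as well. The reactant is `C#[C:8][CH2:6][N:2](N=C)[CH3:1]`. In it N2 carries three groups: the methyl group with C1 and H1, the methylene carbon C6 that leads on to the alkyne carbon C8, and the nitrogen of the imine unit. H1 leaves the methyl carbon and goes to C8, while C8 lets go of C6. That sets free `C#[CH:8]` and leaves behind `C=N[N+:2](=[CH2:1])[CH2-:6]`, drawn with a positive formal charge on N2 and a negative one on C6. In the drawn product C1-N2 rises to a double bond. At the saddle point the reacting atoms C1, H1, C8, C6 and N2 form a ring of five atoms.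

The saddle point and the minima on both sides of it were optimised at B3LYP-D3(BJ)/def2-SVP; each of the other levels is a single point on those geometries. Now the open questions. How high is the barrier of this step? And what does each of the other levels make of this same saddle point?

One convention comes ahead of the energies: unless something else is named, an energy here is an electronic energy at B3LYP-D3(BJ)/def2-SVP in the gas phase, and a barrier is counted from the minimum at the reactant end of the path.

For the geometry's own level the calculation finds a barrier in electronic energy above the minimum at the reactant end of the path at B3LYP-D3(BJ)/def2-SVP in the gas phase that comes to 71.2 kcal/mol. The energy balance of the step is a reaction energy in electronic energy between the minima at the two ends of the path at B3LYP-D3(BJ)/def2-SVP in the gas phase that comes to 59.6 kcal/mol.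

Next, the level that leaves out the dispersion term. Here the result is a barrier in electronic energy above the minimum at the reactant end of the path at B3LYP/def2-SVP//B3LYP-D3(BJ)/def2-SVP in the gas phase that comes to 71.3 kcal/mol. As for the shift, set against B3LYP-D3(BJ)/def2-SVP, B3LYP/def2-SVP//B3LYP-D3(BJ)/def2-SVP moves the barrier, counted from the minimum at the reactant end of the path, by 0.2 kcal/mol, which counts as about the same, both in electronic energy in the gas phase. For the two ends of the path this level yields a reaction energy in electronic energy between the minima at the two ends of the path at B3LYP/def2-SVP//B3LYP-D3(BJ)/def2-SVP in the gas phase that comes to 58.4 kcal/mol.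

Then the third level. It returns a barrier in electronic energy above the minimum at the reactant end of the path at M06-2X/def2-TZVP//B3LYP-D3(BJ)/def2-SVP in the gas phase that comes to 75.4 kcal/mol, and beside it stands a reaction energy in electronic energy between the minima at the two ends of the path at M06-2X/def2-TZVP//B3LYP-D3(BJ)/def2-SVP in the gas phase that comes to 58.9 kcal/mol. As for its shift, set against B3LYP-D3(BJ)/def2-SVP, M06-2X/def2-TZVP//B3LYP-D3(BJ)/def2-SVP raises the barrier, counted from the minimum at the reactant end of the path, by 4.3 kcal/mol, both in electronic energy in the gas phase.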